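The reactant `C/C=C(/N)N(N)C#N` carries a cyano group on a nitrogen atom, and the product `CC(C#N)/C(N)=N/N` carries it on a carbon atom. With labels the step is `C/[CH:8]=[C:7](/N)[N:9](N)[C:5]#N>>C[CH:8]([C:5]#N)/[C:7](N)=[N:9]/N`. N9 is bonded to the cyano carbon C5, to an amino group and to C7. C7 bears a second amino group and is joined by a double bond to C8, which holds a methyl group and one hydrogen atom. The cyano group moves across the three-atom chain from N9 to C8. The bond N9-C5 breaks and the bond C8-C5 forms. C8-C7 drops to a single bond, and C7-N9 rises to a double bond. The four reacting atoms C5, N9, C7 and C8 make up a four-membered ring at the transition state.

From the structures alone, a forecaster expected a polar route. The forecaster reasoned that the cyano group could leave like a cyanide anion and attach again through its carbon atom. The forecaster pictured the remaining framework as a cation supported by the lone pairs of the two amino nitrogen atoms. This support was expected to make the shift easier than such a shift would otherwise be. The forecaster thought that charge separation without a surrounding medium would still be costly, so the barrier should stay high. The forecaster argued that the departure of C5 from N9 creates the ion pair, so the breaking bond should change before the forming one. The transition state was expected to be central, with the cyano group between its two ends. The path was expected to cross one saddle in one stage, with no hidden intermediate.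

The path can now be followed from the reactant end. For the energies, barriers are counted from the minimum at the reactant end of the path; unless something else is named they are given in electronic energy, in the gas phase, at B3LYP-D3(BJ)/def2-SVP. For the bonds, the charges are IAO charges and the bond orders are of Wiberg's kind, in the IAO basis. What to look at on the climb is the distance from the cyano carbon to each of its two partners: at 25% of the stretch of the path in which the bonds change the electronic energy at B3LYP-D3(BJ)/def2-SVP in the gas phase is 36.1 kcal/mol above the minimum at the reactant end of the path, with C8-C5 at 2.06 Å (bond order 0.36), N9-C5 at 1.43 Å (0.95). The next question is where the top of the climb lies, and the transition state comes at 30% of the stretch of the path in which the bonds change. On the position of the saddle: the blind forecast that the transition state would be central does not hold: judged by how far the bond changes have come, the transition state is early. For the height of the climb the calculation gives a 36.7 kcal/mol barrier in electronic energy above the minimum at the reactant end of the path at B3LYP-D3(BJ)/def2-SVP in the gas phase. A second level on the same geometry gives a 37.8 kcal/mol barrier in electronic energy above the minimum at the reactant end of the path at ωB97M-V/def2-TZVP//B3LYP-D3(BJ)/def2-SVP in the gas phase. On the height: the blind forecast of 32.0 kcal/mol for the barrier in electronic energy above the minimum at the reactant end of the path at B3LYP-D3(BJ)/def2-SVP in the gas phase came out 4.7 kcal/mol too low. How do the two bonds to C5 share the stretch? According to the calculation, C8-C5 reaches half of its change at 33% of the stretch of the path in which the bonds change, and N9-C5 reaches half of its change at 53% of that stretch. On the sequence: the blind forecast that N9-C5 would change before C8-C5 along the path has the numbers leaning against it: they put C8-C5 ahead, though not by enough on every measure for a firm call. On the shape of the path: the forecast that the path would run in one stage holds: the path has a single stage. What remains is the product end, where the cyano carbon is to be looked at once again with both of its partners: at 99% of the stretch of the path in which the bonds change the electronic energy at B3LYP-D3(BJ)/def2-SVP in the gas phase is 0.3 kcal/mol above the minimum at the reactant end of the path, with C8-C5 at 1.50 Å (bond order 1.00), N9-C5 at 2.16 Å (0.10).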